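`CCOC(C)(C)[C:3]#[CH:2].C1CO[BH:6]O1`

Look at the two ends of the triple bond. C2 carries one hydrogen and nothing else. C3 carries a carbon that holds two methyl groups and an ethoxy group. Now the partner: B6 sits in a five-membered ring, bonded to two ring oxygens, and it carries H6. Here is the step as drawn: `CCOC(C)(C)[C:3]#[CH:2].C1CO[BH:6]O1>>CCOC(C)(C)/[CH:3]=[CH:2]/[B:6]1OCCO1`.

Which bonds change? You can read that off the drawing: C2-B6 forms, C3-H6 forms, and B6-H6 breaks. C2-C3 is drawn triple on the left and double on the right.

The step drawn here, read from left to right, is a hydroboration of an alkyne by a free monomeric borane, boron and hydrogen adding to one side over four centres.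

The saddle point of this step and the minima on both sides were optimised at B3LYP-D3(BJ)/def2-SVP, in gas phase. The other two levels you meet here are single points on those geometries. So what is open? What does a change of level do to the barrier? And how high is the barrier at each level?

One convention before any energy: unless the sentence names something else, read every energy as electronic energy at B3LYP-D3(BJ)/def2-SVP in the gas phase and every barrier as measured from the separated molecules.

Take the shifts in turn. What happens if you keep the basis set and change the functional? In electronic energy in the gas phase, the change from B3LYP-D3(BJ)/def2-SVP to ωB97X-D/def2-SVP//B3LYP-D3(BJ)/def2-SVP lowers the barrier, counted from the separated molecules, by 2.0 kcal/mol. And if you then change the basis set as well? In electronic energy in the gas phase, the change from B3LYP-D3(BJ)/def2-SVP to ωB97X-D/6-311+G(d,p)//B3LYP-D3(BJ)/def2-SVP raises the barrier, counted from the separated molecules, by 2.4 kcal/mol.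

Now for the barriers themselves, in the same order. Begin where the geometry was found: the calculation gives a barrier of 27.8 kcal/mol at B3LYP-D3(BJ)/def2-SVP in the gas phase, in electronic energy, above the separated molecules. The single point on the same basis set comes to a barrier of 25.8 kcal/mol at ωB97X-D/def2-SVP//B3LYP-D3(BJ)/def2-SVP in the gas phase, in electronic energy, above the separated molecules. The remaining single point carries a barrier of 30.2 kcal/mol at ωB97X-D/6-311+G(d,p)//B3LYP-D3(BJ)/def2-SVP in the gas phase, in electronic energy, above the separated molecules.

What separates the two sides of the reaction? You start from a reaction energy of -54.1 kcal/mol at B3LYP-D3(BJ)/def2-SVP in the gas phase, in electronic energy, between the separate, relaxed molecules of the two sides. Next in line stands a reaction energy of -56.0 kcal/mol at ωB97X-D/def2-SVP//B3LYP-D3(BJ)/def2-SVP in the gas phase, in electronic energy, between the separate, relaxed molecules of the two sides. The third level gives a reaction energy of -52.2 kcal/mol at ωB97X-D/6-311+G(d,p)//B3LYP-D3(BJ)/def2-SVP in the gas phase, in electronic energy, between the separate, relaxed molecules of the two sides.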